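`C[S@@+:2]([CH2:8][CH:6]=[CH2:5])[CH-:9][N+:7](=O)[O-]`

The carbon C9 of `[CH2:5]=[CH:6][CH2:8][S@+:2](C)[CH-:9][N+:7](=O)[O-]` carries one hydrogen, a nitro group attached through N7 and a formal negative charge. Next to it stands sulfur S2, with a formal positive charge and two further carbon groups: a methyl group and an allyl group, attached through its methylene carbon C8. Along the allyl group, C8 is bonded to C6, and C6 is double-bonded to the terminal methylene carbon C5. The nitro group has its own pair of formal charges, plus on N7 and minus on one oxygen, so the molecule as a whole is neutral. The three carbon groups on S2 are all different, and the sulfur is drawn with a defined configuration. The reaction as drawn is `C[S@@+:2]([CH2:8][CH:6]=[CH2:5])[CH-:9][N+:7](=O)[O-]>>C[S:2][C@H:9]([CH2:5][CH:6]=[CH2:8])[N+:7](=O)[O-]`. As drawn, from left to right, this step is a [2,3]-sigmatropic rearrangement of an allylic sulfonium or ammonium ylide.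

Reading from C9 through S2, C8 and C6 to C5 gives a run of five atoms, with C9 and C5 as its two ends. Those two ends join: C5-C9 forms, a new carbon-carbon bond. On the allyl side of sulfur, C8-S2 breaks. Within the allyl unit the double bond changes place: C5-C6 drops to a single bond, and C6-C8 rises to a double bond. The methyl group stays on S2, and the nitro group and the hydrogen stay on C9. In `[CH2:8]=[CH:6][CH2:5][C@@H:9]([S:2]C)[N+:7](=O)[O-]`, S2 and C9 are neutral as drawn, and S2 is bonded to the methyl group and C9. C9 now bears four different groups: hydrogen, the nitro group, the methyl-bearing sulfur and the new allyl group, which is attached through C5 and ends in the methylene carbon C8. C9 is drawn with a defined configuration.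

Both barriers count from the reactant at its lowest located minimum, at B3LYP-D3(BJ)/def2-SVP in the gas phase, with geometries and harmonic frequencies of that level; in this class one molecule passes through the saddle point. Zero-point energy is what a molecule's vibrations keep at absolute zero; a barrier takes in its change from starting point to saddle point. 3.4 kcal/mol in electronic energy, 3.0 kcal/mol with zero-point energy: a correction of -0.4 kcal/mol. Over 31 counted reactions of the class: a median of -0.8 kcal/mol, -1.2 kcal/mol to -0.5 kcal/mol for four in five. Among these reactions a correction of -0.8 kcal/mol brought the electronic barrier to the one with zero-point energy, within a margin of 0.4 kcal/mol, in at least four cases in five. Here: 3.4 kcal/mol less 0.8 kcal/mol leaves 2.6 kcal/mol, against 3.0 kcal/mol computed: 0.4 kcal/mol apart, inside the margin.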